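Take the five-membered ring on the left of this reaction and see what sits on it: `c1cc(-[n:7]2[n:9][n:8][cH:5][n:2]2)co1>>c1cc([N-:7][N+:2]#[CH:5])co1.[N:8]#[N:9]`. N7 carries the furan ring, joined through one of that ring's carbons. C5, the one carbon of the tetrazole, carries a single hydrogen. N2 stands between N7 and C5, bonded to both, and N8 and N9 complete the ring on the other side.

As drawn, from left to right, this step is a loss of dinitrogen from a 2-substituted tetrazole to a nitrile imine.

Which bonds must go? Two break, C5-N8 and N7-N9. N8 and N9 stay bonded to each other and leave as dinitrogen. On the right you also find a chain of N7, N2 and C5, which keeps the furan ring on N7 and the hydrogen on C5. As drawn, N7 now has a negative formal charge and N2 a positive one.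

What would a forecaster make of this with no calculation at hand? The forecaster reasoned that the furan ring on N7 would ease the barrier somewhat by spreading the developing negative charge there. It thought that the hydrogen on C5 would give no extra help at the carbon end. The forecaster reasoned that C5-N8 would go first because C5 must rehybridize toward a linear nitrile carbon, and that N7-N9 would lag behind. The forecaster judged the step to be substantially endothermic, so the transition state should resemble the products and lie late. It expected a single stage with no hidden intermediate.

Now you can walk the path. For what comes next, the level is B3LYP-D3(BJ)/def2-SVP in the gas phase, the energies are given in electronic energy and a barrier is counted from the minimum at the reactant end of the path, unless something else is named. The bond orders are of Wiberg's kind, in the IAO basis.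

Start with N7-N9 and C5-N8. 26% into the stretch of the path in which the bonds change, the electronic energy at B3LYP-D3(BJ)/def2-SVP in the gas phase stands at 26.6 kcal/mol above the minimum at the reactant end of the path; C5-N8 is 1.38 Å long (bond order 1.19), N7-N9 is 1.84 Å long (0.71).

Do these two bonds change together, or one after the other? The blind forecast that C5-N8 would change before N7-N9 along the path does not hold: along the path N7-N9 changes before C5-N8. N7-N9 has made half of its change by 30% of the stretch of the path in which the bonds change, and C5-N8 has made half of its change by 61% of that stretch.

Where does the transition state lie? The transition state comes at 66% of that stretch. The blind forecast that the transition state would be late holds: at the transition state the two breaking bonds stand, on average, at 70% of their change in bond order; under 40% counts as early and over 60% as late, so it is late; the per cent of the stretch measures something else, the place on the way.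

How high is the climb? It comes out as a 48.6 kcal/mol barrier above the minimum at the reactant end of the path, in electronic energy at ωB97M-V/def2-TZVP//B3LYP-D3(BJ)/def2-SVP in the gas phase. Beside it stands a 40.9 kcal/mol barrier above the minimum at the reactant end of the path, in electronic energy at B3LYP-D3(BJ)/def2-SVP in the gas phase. The blind forecast of 42.0 kcal/mol for the barrier in electronic energy above the minimum at the reactant end of the path at B3LYP-D3(BJ)/def2-SVP in the gas phase lies 1.1 kcal/mol over the calculated value and counts as a hit.

As for the shape of the path, the blind forecast that the path would run in one stage does not hold: the path runs in two stages through a single transition state, with no minimum between them.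

Look again at C5-N8 and N7-N9, now on the other side of the transition state. 97% into the stretch of the path in which the bonds change, the electronic energy at B3LYP-D3(BJ)/def2-SVP in the gas phase stands at 29.0 kcal/mol above the minimum at the reactant end of the path; C5-N8 is 2.36 Å long (bond order 0.10), N7-N9 is 2.47 Å long (0.07).

The path goes on beyond the point at 97% of that stretch: the energy there is still 9.2 kcal/mol above the minimum at the product end of the path. The calculation gives a reaction energy that comes to 19.8 kcal/mol between the minima at the two ends of the path, in electronic energy at B3LYP-D3(BJ)/def2-SVP in the gas phase.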